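Drawn with labels on the reacting atoms, the case is `C[S:4][O:1][C:8](C)(C)[C:6]#[C:7]C(F)F>>C[S@@:4](=[O:1])[C:7](C(F)F)=[C:6]=[C:8](C)C`. On the left, S4 carries a methyl group and is bonded to O1. O1 is bonded to C8, and C8 carries two methyl groups and is bonded to C6. C6 is joined by a triple bond to C7, and C7 carries the difluoromethyl group. On the right, S4 keeps its methyl group and O1, and it is now bonded to C7, the carbon at the other end of the former triple bond. One bond forms, C7-S4, and one breaks, C8-O1. As drawn, O1-S4 rises to a double bond and C6-C8 rises to a double bond, while C7-C6, triple on the left, is drawn double on the right. As drawn, from left to right, this step is a [2,3]-sigmatropic rearrangement of a propargylic sulfenate to an allenyl sulfoxide.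

In the calculation the reacting atoms form a ring of five atoms at the saddle point: S4, O1, C8, C6 and C7. That saddle point and the minima on both sides were optimised at B3LYP-D3(BJ)/def2-SVP, and every other level here is a single point on those geometries. Two questions are open. How far does the barrier shift on leaving the geometry's own level, and what is its value at each level? Here the level is B3LYP-D3(BJ)/def2-SVP in the gas phase, energies are told in electronic energy and a barrier is measured from the reactant at its lowest located minimum, save where something else is named.

The shifts come before the values, one single point at a time, beginning with the level whose name shares its functional stem with the geometry's level. For that single point, from B3LYP-D3(BJ)/def2-SVP to B3LYP/6-31G(d)//B3LYP-D3(BJ)/def2-SVP the barrier, counted from the reactant at its lowest located minimum, moves by 0.9 kcal/mol: the two values count as about the same (this shift includes the effect of dropping the dispersion correction); both barriers are in electronic energy in the gas phase. The remaining single point carries a different functional name, and here from B3LYP-D3(BJ)/def2-SVP to ωB97X-D/def2-SVP//B3LYP-D3(BJ)/def2-SVP the barrier, counted from the reactant at its lowest located minimum, rises by 4.2 kcal/mol; both barriers are in electronic energy in the gas phase.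

Those are differences between levels, and the values themselves come next, in the same order and headed by the geometry's own level. With the saddle point and the minima on both sides kept as optimised at B3LYP-D3(BJ)/def2-SVP, the barrier in electronic energy above the reactant at its lowest located minimum in the gas phase comes to 15.7 kcal/mol at B3LYP-D3(BJ)/def2-SVP, 16.6 kcal/mol at B3LYP/6-31G(d) and 19.9 kcal/mol at ωB97X-D/def2-SVP.

A further question concerns the two ends of the path, the sulfur-oxygen single bond on the left and the sulfur-oxygen double bond on the right. What reaction energy does each level assign to them? For the step from `CSOC(C)(C)C#CC(F)F` to `CC(C)=C=C(C(F)F)[S@@](C)=O`, the calculation finds a 2.9 kcal/mol reaction energy in electronic energy between the reactant and the product, each at its lowest located minimum at B3LYP-D3(BJ)/def2-SVP in the gas phase. Beside it stands a 0.3 kcal/mol reaction energy in electronic energy between the reactant and the product, each at its lowest located minimum at B3LYP/6-31G(d)//B3LYP-D3(BJ)/def2-SVP in the gas phase. The third value is a 4.6 kcal/mol reaction energy in electronic energy between the reactant and the product, each at its lowest located minimum at ωB97X-D/def2-SVP//B3LYP-D3(BJ)/def2-SVP in the gas phase. Outside that comparison, ωB97M-V/def2-TZVP, which benchmarks usually find more accurate, gives this step a barrier of 15.1 kcal/mol and a reaction energy of -5.1 kcal/mol on the same geometries. In electronic energy the step is therefore downhill, not uphill.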